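For the bonds to be made and broken, read the drawn step: `C(#N)C1(CCC1)c1cc(c(c(c1)C(=O)O)O)NS(=O)(=O)c1c([c:8]c(Br)cc1)OC[CH:3]=[CH2:2]>>c1(c(C(O)=O)cc(C2(C#N)CCC2)cc1NS(=O)(=O)c1ccc([c:8]2[C@H:3](COc12)[CH2:2])Br)O`. C3-C8 forms, and no bond breaks. C2-C3 becomes a single bond.

Now look at what surrounds these atoms. In the reactant, C8 is the ring carbon with the open valence, and it has two neighbours in the ring: the carbon bearing bromine and the carbon bearing the allyl oxygen. That oxygen-bearing carbon sits next to the carbon that holds the sulfonyl group. C3 is the inner alkene carbon, joined to the methylene group on oxygen, and C2 is the terminal methylene. In the product, C3 is a ring member with one hydrogen, and the open valence stands on C2. The change drawn is an attack of an aryl radical on an allyl group that closes a five-membered ring.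

What is open, then? How far apart are C3 and C8 in the transition structure, how much has C2-C3 stretched there, what does the step cost, and where does it finish?

Take the geometry: the calculation gives C3-C8 measuring 2.37 Å at the saddle point, next to a C2-C3 distance of 1.34 Å in the transition state. Set that beside C2-C3 at 1.32 Å at the path's start. The ring-closed structure shows C3-C8 of length 1.52 Å in the path's last minimum, along with C2-C3 of length 1.48 Å at the path's product end.

Now the energies: counting starts at the minimum on the reactant side, in gas-phase free energy (298 K and 1 atm, Grimme's treatment of low modes). Both geometries and energies were taken from a neural network potential, OrbMol v2. How high is the climb? It comes out as a barrier of 2.0 kcal/mol. And where does the step finish? The closure has a reaction energy of -34.9 kcal/mol, from one end of the path to the other. The barrier belongs to one initial conformer. The potential mimics ωB97M-V with def2-TZVPD.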